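`COC(=O)C[N+:3](=[CH2:8])[O-:2].C[C:6](CO)=[CH2:7]`

Fixed in both reactions: the dipole `COC(=O)C[N+:3](=[CH2:8])[O-:2]`, with its oxygen O2, its middle nitrogen N3 and its methylene carbon C8, and on that nitrogen a side chain ending in the ester group. Fixed too is most of the alkene partner: a methylene end C7, double-bonded to C6, and a methyl group on C6. The hydroxymethyl member as drawn: `COC(=O)C[N+:3](=[CH2:8])[O-:2].C[C:6](CO)=[CH2:7]>>COC(=O)C[N:3]1[CH2:8][C@@:6](C)(CO)[CH2:7][O:2]1`. Two bonds form, C8-C6 and O2-C7, and the new ring has five atoms: N3, C8, C6, C7 and O2. C8-N3 and C6-C7 each drop to a single bond.

The one change is the second group on C6. In `C[C:6](CO)=[CH2:7]` it is a hydroxymethyl group, joined to C6 through its carbon. In `CO[C:6](C)=[CH2:7]` it is a methoxy group, joined to C6 through its oxygen. The change sits directly on a reacting atom: C6 is the carbon that takes on the new bond to C8, and C7, right next to it, takes on the bond to O2.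

Open questions. What does swapping this one group do to the barrier? Does the bond at C6 respond, or the one at C7, one atom away? What charge do the two alkene carbons carry? Where does each step end?

For the energies: energies are given in electronic energy at ωB97M-V/def2-TZVP//B3LYP-D3(BJ)/def2-SVP in the gas phase and a barrier is counted from the separated molecules, unless something else is named. Each member's transition state is the endo one; the exo paths are not compared here. Endo and exo go by the alkene's methyl group here, and not by the group that is varied. Now the swap itself: going from the methoxy member to the hydroxymethyl member lowers the barrier in electronic energy above the separated molecules at ωB97M-V/def2-TZVP//B3LYP-D3(BJ)/def2-SVP in the gas phase by 6.0 kcal/mol, from 21.3 kcal/mol to 15.3 kcal/mol.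

On to each member's transition state, one bond at a time. For all of this, the bond orders are of Wiberg's kind, in the IAO basis and the charges are IAO charges, at B3LYP-D3(BJ)/def2-SVP. The changed group stands on C6. The bond to ask about is C8-C6, and then O2-C7. How long are these two at each saddle point? The calculation has 2.13 Å for C8-C6 and 2.09 Å for O2-C7 at the transition state of the methoxy member, against 2.13 Å for C8-C6 and 2.14 Å for O2-C7 at the transition state of the hydroxymethyl member. The two members are about the same in the C8-C6 distance, the charge on C8 and the charge on O2, all at the transition state. For the bond at the methylene end, O2-C7 at the transition state of the methoxy member, 2.09 Å, is shorter than that bond at the transition state of the hydroxymethyl member, 2.14 Å.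

What do the two alkene carbons carry at these saddle points? On C6, the carbon with the group, the charge on C6 at the transition state of the hydroxymethyl member, -0.04 e, is more negative than that at the transition state of the methoxy member, 0.17 e. On C7, the charge on C7 at the transition state of the hydroxymethyl member, -0.24 e, is more positive than that at the transition state of the methoxy member, -0.27 e.

How far along the path does each saddle point sit? Here the transition state of the methoxy member is central, while the transition state of the hydroxymethyl member is early.

And where does the step end, once the ring is closed? For the finished products, the reaction energy in electronic energy between the separate, relaxed molecules of the two sides at ωB97M-V/def2-TZVP//B3LYP-D3(BJ)/def2-SVP in the gas phase for the methoxy member, -29.9 kcal/mol, is higher than that for the hydroxymethyl member, -38.6 kcal/mol.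

A second pair of barriers to keep beside the first: the barrier in electronic energy above the separated molecules at B3LYP-D3(BJ)/def2-SVP in the gas phase for the hydroxymethyl member, 8.9 kcal/mol, is lower than that for the methoxy member, 15.5 kcal/mol.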